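Which groups sit on the reacting atoms of `FC(F)(F)C(F)(F)[C:4]#[C:9][CH2:5][O:2][CH:7]=[CH2:3]>>FC(F)(F)C(F)(F)[C:4]([CH2:3][CH:7]=[O:2])=[C:9]=[CH2:5]`? The reactant `[CH2:3]=[CH:7][O:2][CH2:5][C:9]#[C:4]C(F)(F)C(F)(F)F` carries a pentafluoroethyl group on C4, one end of the alkyne C4-C9; the carbon of that group bonded to C4 bears two fluorines and the trifluoromethyl group. The other alkyne carbon, C9, is bonded to the methylene carbon C5, which also bears the ether oxygen O2. O2 is bonded in turn to a vinyl group, in which C7 bears one hydrogen and C3 is the methylene end. As drawn, from left to right, this step is a propargyl Claisen-type [3,3]-sigmatropic rearrangement to an allene.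

Which atoms take part? Six atoms run as an open chain in the reactant: C3, C7, O2, C5, C9 and C4. The two ends of this chain, C3 and C4, share no bond as drawn. At the saddle point the six reacting atoms form a ring of six atoms.

Which bonds change? The new bond C3-C4 forms, and O2-C5 breaks. The double bond C3-C7 drops to a single bond. The single bond C7-O2 rises to a double bond, and so does the single bond C5-C9. C4-C9, a triple bond in the reactant, is a double bond in the product.

What is new in the product? The product `[CH2:5]=[C:9]=[C:4]([CH2:3][CH:7]=[O:2])C(F)(F)C(F)(F)F` holds an aldehyde at C7 and an allene running through C4, C9 and C5. C4 now bears the pentafluoroethyl group and the methylene carbon C3, which links it to the aldehyde.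

Both barriers are electronic energies in the gas phase, counted from the reactant at its lowest located minimum, on geometries from B3LYP-D3(BJ)/def2-SVP. The barrier of this step: 29.2 kcal/mol at M06-2X/def2-TZVP; 27.9 kcal/mol at ωB97M-V/def2-TZVP; the move, -1.3 kcal/mol. Its class, 112 steps computed alike, has a median of -1.2 kcal/mol for that change, with eight of ten from -1.8 kcal/mol to -0.9 kcal/mol: this step lies inside that span. For a next step of this class computed alike: add the class's median to the barrier at M06-2X/def2-TZVP and allow for 0.6 kcal/mol: in eight of ten or more of these steps the sum lay that near the barrier at ωB97M-V/def2-TZVP. On this step itself 29.2 kcal/mol with the median added gives 28.0 kcal/mol, 0.1 kcal/mol from the 27.9 kcal/mol at ωB97M-V/def2-TZVP: within that allowance; without the median added the miss is 1.3 kcal/mol; this step is itself among the 112 steps counted.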